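A: The step as drawn is `FC(F)(F)[C:4](=[CH2:9])[N-:5][N+:2]#[C:7]c1ccccc1>>FC(F)(F)[C:4]1=[N:5][N:2]=[C:7](c2ccccc2)[CH2:9]1`. C4 carries the trifluoromethyl group and C7 carries the phenyl group, and C9 is a bare methylene end.

B: Where are the formal charges?

A: The negative charge is on N5 and the positive charge on N2, which is triple-bonded to C7. The chain runs from C9 through C4, N5 and N2 to C7.

B: Then what is this step?

A: As drawn, from left to right, this step is a 1,5-electrocyclisation of an N-vinyl nitrile imine.

B: Which bonds have to change?

A: C7-C9 forms. C4-C9 drops to a single bond, N5-C4 rises to a double bond, and C7-N2 goes from a triple to a double bond.

B: And the drawn product?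

A: It carries a five-membered ring, with the phenyl group and the trifluoromethyl group on two of its carbons.

B: So the new bond joins the phenyl-bearing carbon to the methylene end. How close do those two atoms come at the saddle point?

A: The optimised structure has C7-C9 measuring 2.38 Å at the transition state, set against C7-C9 measuring 1.51 Å at the product end of the path.

B: What does the bonding look like there?

A: By bond order is meant the Wiberg bond order in the IAO basis, by charge the IAO charge, at B3LYP-D3(BJ)/def2-SVP. The same structure has C7-C9 with a bond order of 0.34 at the transition state and C4-C9 with a bond order of 1.52. The other two bonds appear as N5-C4 with a bond order of 1.34 and C7-N2 with a bond order of 1.99. C7-C9 has made 29% of its change in bond order.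

B: Where does that place the saddle point between the two ends?

A: The saddle point is early, and the path has a single stage. The structure has a single imaginary frequency of 447i cm-1.

B: Does charge build up on either end of the new bond on the way there?

A: For the methylene end, the calculation has -0.36 e on C9 at the reactant end of the path and -0.37 e on C9 at the transition state. For the other end, it has 0.07 e on C7 at the reactant end of the path and 0.07 e on C7 at the transition state.

B: How high is the climb?

A: Barriers are counted from the reactant at its lowest located minimum; unless something else is named they are given in enthalpy, in the gas phase, at ωB97M-V/def2-TZVP//B3LYP-D3(BJ)/def2-SVP. This step has a barrier in enthalpy above the reactant at its lowest located minimum at ωB97M-V/def2-TZVP//B3LYP-D3(BJ)/def2-SVP in the gas phase that comes to 13.4 kcal/mol.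

B: What happens once a continuum surrounds the molecule?

A: Going from the gas phase to the SMD (solvation model based on density) continuum model of acetonitrile at B3LYP-D3(BJ)/def2-SVP, in electronic energy, lowers the barrier, counted from the reactant at its lowest located minimum, by 1.5 kcal/mol. With the other continuum, going from the gas phase to the SMD (solvation model based on density) continuum model of toluene at B3LYP-D3(BJ)/def2-SVP, in electronic energy, moves the barrier, counted from the reactant at its lowest located minimum, by 0.2 kcal/mol, which counts as about the same.

B: And where does the step end?

A: The ring closure comes out with a reaction energy of -47.6 kcal/mol in enthalpy between the separate, relaxed molecules of the two sides at ωB97M-V/def2-TZVP//B3LYP-D3(BJ)/def2-SVP in the gas phase.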